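`c1csc([C:7]#[N+:3][O-:9])c1.CO[CH:2]=[CH2:8]`

Let us write down what has to happen. Two bonds form, C7-C2 and O9-C8. Here is the whole reaction on the board: `c1csc([C:7]#[N+:3][O-:9])c1.CO[CH:2]=[CH2:8]>>CO[C@H:2]1[C:7](c2cccs2)=[N:3][O:9][CH2:8]1`. As drawn, from left to right, this step is a 1,3-dipolar cycloaddition of a nitrile oxide to an alkene.

Take the left side slowly. One reactant is `c1csc([C:7]#[N+:3][O-:9])c1`. C7 carries the thiophene ring and is drawn triple to N3, and N3 in turn holds O9. The formal charges sit on that chain: plus on N3, minus on O9. The other reactant is `CO[CH:2]=[CH2:8]`. C2 carries the methoxy group and is drawn double to C8, and C8 is the bare methylene end. So C7 ends up joined to C2, and O9 ends up joined to C8.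

Now the right side, `CO[C@H:2]1[C:7](c2cccs2)=[N:3][O:9][CH2:8]1`. The atoms C2, C7, N3, O9 and C8 make up a ring of five atoms as drawn. The chain C7, N3, O9 supplies three of them, and C2 and C8 supply the other two. The thiophene ring stays on C7 and the methoxy group stays on C2, which now bears a hydrogen and two ring neighbours. C2-C8 drops to a single bond. C7-N3 is drawn double on this side, and the formal charges are gone.

The structures tell us where the atoms go and leave the energy of the trip open. We fix our terms before we walk the path. Bond orders are Wiberg bond orders in the IAO basis. Unless something else is named, barriers are counted from the complex of the two partners and given in electronic energy, in the gas phase, at B3LYP-D3(BJ)/def2-SVP.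

We put our finger on C7-C2 and O9-C8 on the climb, where at 26% of the stretch of the path in which the bonds change, the electronic energy at B3LYP-D3(BJ)/def2-SVP in the gas phase is 18.9 kcal/mol above the complex of the two partners, with C7-C2 at 2.27 Å (bond order 0.21), O9-C8 at 2.35 Å (0.17). Where does the transition state lie for the pair C7-C2 and O9-C8? The transition state is reached at 37% of the stretch of the path in which the bonds change. And what does it cost to bring C7 to C2 and O9 to C8 that far? The calculation finds a barrier that comes to 20.0 kcal/mol in electronic energy above the complex of the two partners at B3LYP-D3(BJ)/def2-SVP in the gas phase. Right beside it stands a barrier that comes to 22.7 kcal/mol in electronic energy above the complex of the two partners at ωB97M-V/def2-TZVP//B3LYP-D3(BJ)/def2-SVP in the gas phase. How far have C7-C2 and O9-C8 come there? At the transition state the two forming bonds stand, on average, at 32% of their change in bond order; under 40% counts as early and over 60% as late, so it is early; the per cent of the stretch measures something else, the place on the way.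

Beyond the transition state we return to C7-C2 and O9-C8, where at 52% of the stretch of the path in which the bonds change, the electronic energy at B3LYP-D3(BJ)/def2-SVP in the gas phase is 16.8 kcal/mol above the complex of the two partners, with C7-C2 at 1.98 Å (bond order 0.55), O9-C8 at 2.12 Å (0.45). The path goes on beyond the point at 52% of that stretch: the energy there is still 47.8 kcal/mol above the minimum at the product end of the path. For the step as a whole we have a reaction energy of -31.0 kcal/mol in electronic energy between the minima at the two ends of the path at B3LYP-D3(BJ)/def2-SVP in the gas phase. This step's reaction energy is better taken from ωB97M-V/def2-TZVP, which on the same geometries gives -40.4 kcal/mol.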